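Which bonds change in the step `C(/c1ccc(cc1)OCc1ccccc1)=C\C(c1c[c:2]c(OC[CH:6]=[CH2:7])c(c1O)C)=O>>c1(ccc(cc1)/C=C/C(c1c(c(C)c2OC[CH:6][CH2:7][c:2]2c1)O)=O)OCc1ccccc1`, what does its transition state look like, and how high is its barrier?

C7-C2 has to form, and C7-C6 falls to a single bond; no bond is drawn as breaking. The drawing shows a closure of a six-membered ring by an aryl radical at an allyl group. In the reactant, C2 is the radical carbon of the benzene ring and carries no hydrogen. One neighbour of C2 in that ring bears the ether oxygen, and the chain runs from that oxygen through a methylene group to C6 and on to the terminal carbon C7. The other neighbour of C2 is a ring carbon with a hydrogen. The ketone side chain, the hydroxyl group and the methyl group stand on ring carbons that are not bonded to C2. In the product, C7 is bonded to C2, and C6 carries the unpaired electron.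

How far apart are C7 and C2 in the transition state, and how long is C7-C6 there? The optimised saddle point has C7-C2 measuring 2.31 Å in the transition state and C7-C6 at 1.34 Å at the saddle. For comparison, the computation yields C7-C6 at 1.32 Å at the reactant end of the path. The closed ring has C7-C2 at 1.51 Å at the path's product end and C7-C6 at 1.48 Å in the path's last minimum.

Two questions remain: what is the barrier, and where does the step finish? For what comes next, the zero is the minimum on the reactant side, in gas-phase electronic energy. OrbMol v2 (a neural network potential) gave both geometries and energies. The computation returns a barrier of 8.4 kcal/mol. The step finishes with a reaction energy of -38.0 kcal/mol between the minima at either end. A single initial conformer stands behind the barrier. The potential was trained to match ωB97M-V/def2-TZVPD.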